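Which bonds have to be made and broken in the step `COC[CH:10]=[CH2:4].N#Cc1cccc([C:2](=[O:8])[O:6][OH:9])c1>>COC[C@@H:10]1[CH2:4][O:9]1.N#Cc1cccc([C:2]([OH:8])=[O:6])c1`, and how high is its barrier?

As drawn, from left to right, this step is an epoxidation of an alkene by a peracid (the Prilezhaev reaction).

Three bonds have to be made, C4-O9, C10-O9 and H9-O8, and two have to be broken, O9-H9 and O9-O6. Three bonds change their drawn order as well: C4-C10 drops to a single bond, C2-O8 drops to a single bond, and O6-C2 rises to a double bond.

The alkene has a terminal double bond. C4 is its methylene end, bearing two hydrogens, and C10 bears one hydrogen and a methoxymethyl group. The ether oxygen of that group is separated from C10 by one carbon.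

In the peracid, C2 is attached to a benzene ring and holds O8 as its carbonyl oxygen. C2 is also joined by a single bond to O6, O6 is joined to O9, and O9 holds H9. A cyano group stands on the ring, meta to the carbon that carries C2. The benzene ring, the cyano group and the methoxymethyl group keep all their bonds as drawn.

O9 passes from the peracid to the alkene, and H9 passes from O9 to O8. The alkene ends as an epoxide, with a new three-membered ring of C4, C10 and O9. In that ring, C4 is the methylene carbon and C10 is a stereocentre bearing the methoxymethyl group and one hydrogen. The peracid ends as meta-cyanobenzoic acid, with O6 as the carbonyl oxygen on C2 and O8 as the hydroxyl oxygen holding H9.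

Barriers from the separated molecules, in electronic energy, in the gas phase, on geometries optimised at B3LYP-D3(BJ)/def2-SVP. The barrier of this step: 15.8 kcal/mol at B3LYP/def2-SVP; 10.1 kcal/mol at B3LYP-D3(BJ)/def2-SVP; the move, -5.7 kcal/mol. Eight of ten of the 176 steps of its class computed alike show a move between -5.4 kcal/mol and -3.5 kcal/mol, with a median of -4.4 kcal/mol: this step lies under the lower end of that span. The barrier at B3LYP/def2-SVP with the class's median added came within 1.0 kcal/mol of the barrier at B3LYP-D3(BJ)/def2-SVP in eight of ten or more of these steps: allow for as much on a next step of the class. This step's own sum, 11.4 kcal/mol, misses its barrier at B3LYP-D3(BJ)/def2-SVP by 1.3 kcal/mol: more than the allowance; with nothing added the two barriers lie 5.7 kcal/mol apart; this step is one of the 176 steps counted.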